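Which way round does this alkyne add to this nitrone, and how much can we read from the structures?

Let us begin with the two molecules as drawn. The nitrone `c1ccc([N+:7](=[CH2:8])[O-:4])cc1` has a phenyl group on N7, which carries the formal positive charge. N7 is bonded to the bare methylene end C8 and to O4, which carries the formal negative charge. The alkyne `COC(=O)OC[C:6]#[CH:9]` has a hydrogen on C9, and C6 bears a methylene group that leads to the methyl carbonate.

C8 and O4 are the two ends that must reach the two alkyne carbons, and there are two ways to pair them. On the path named substituted carbon at oxygen, C8-C9 forms and O4-C6 forms, which gives `COC(=O)OC[C:6]1=[CH:9][CH2:8][N:7](c2ccccc2)[O:4]1`. On the path named substituted carbon at carbon, C8-C6 forms and O4-C9 forms, which gives `COC(=O)OC[C:6]1=[CH:9][O:4][N:7](c2ccccc2)[CH2:8]1`. Each product has a ring of five atoms, and in each C8-N7 drops to a single bond and C6-C9 drops to a double bond.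

Can we choose between the pairings from the drawings? The forecaster reasoned that the carbonate arm would disturb the triple bond only weakly. It reasoned that the alkyne should behave like a plain monosubstituted acetylene with its larger orbital lobe on C9. That lobe would overlap best with C8. The forecaster reasoned that the small oxygen O4 should reach C6 and keep the arm clear of the phenyl-bearing nitrogen. The forecaster expected that the substituted carbon at oxygen path would have the lower barrier.

The setting, unless another is named: electronic energy, ωB97M-V/def2-TZVP//B3LYP-D3(BJ)/def2-SVP, the gas phase, with a barrier measured from the separated molecules. The blind forecast that the substituted carbon at oxygen path would have the lower barrier does not hold: the barrier in electronic energy above the separated molecules at ωB97M-V/def2-TZVP//B3LYP-D3(BJ)/def2-SVP in the gas phase on the substituted carbon at carbon path, 6.5 kcal/mol, and that on the substituted carbon at oxygen path, 6.4 kcal/mol, are about the same.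

Now let us look at the saddle points themselves. The charges are IAO charges and the bond orders are of Wiberg's kind, in the IAO basis, at B3LYP-D3(BJ)/def2-SVP. One optimised structure has C8-C9 at 2.19 Å and O4-C6 at 2.17 Å at the transition state of the substituted carbon at oxygen path. Its rival shows C8-C6 at 2.24 Å and O4-C9 at 2.11 Å at the transition state of the substituted carbon at carbon path. At the transition state of the substituted carbon at carbon path, C8-C6 and O4-C9 are about equally far along. Along the reaction coordinate, the transition state is early in both paths.

Setting the two barriers side by side, the barrier in electronic energy above the separated molecules at ωB97M-V/def2-TZVP//B3LYP-D3(BJ)/def2-SVP in the gas phase of the substituted carbon at oxygen path and that of the substituted carbon at carbon path lie 0.1 kcal/mol apart, which counts as about the same. The substituted carbon at oxygen path and the substituted carbon at carbon path lie too close to name a winner.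

Next we can ask about the charges at the two saddle points. The two paths are about the same in the charge on C8 and the charge on O4, all at the transition state. And where does the charge sit on the alkyne carbons? The calculation has -0.25 e on C9 at the transition state of the substituted carbon at oxygen path, with 0.00 e on C6. The rival path has -0.11 e on C6 at the transition state of the substituted carbon at carbon path, with -0.14 e on C9.

For the two products, the reaction energy in electronic energy between the separate, relaxed molecules of the two sides at ωB97M-V/def2-TZVP//B3LYP-D3(BJ)/def2-SVP in the gas phase on the substituted carbon at oxygen path, -58.3 kcal/mol, is lower than that on the substituted carbon at carbon path, -56.3 kcal/mol.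

Last, the second pair of barriers: the barrier in electronic energy above the separated molecules at B3LYP-D3(BJ)/def2-SVP in the gas phase on the substituted carbon at carbon path, 0.4 kcal/mol, and that on the substituted carbon at oxygen path, 1.0 kcal/mol, are about the same.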